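Start with what sits on the reacting atoms. The azide `COC[N:5]=[N+:3]=[N-:8]` has a methoxymethyl group on N5, the nitrogen at one end of its chain of three. N3 stands in the middle with no group on it, and N8 at the other end is bare as well. The alkene `CC/[CH:1]=[CH:6]/C` is a trans internal alkene with one hydrogen on each alkene carbon: C1 carries an ethyl group and C6 carries a methyl group. Those two groups are all that tells the ends of the alkene apart.

Anyone sketching this out sees two ways to join the ends of the azide to the alkene. Path 2 runs `COC[N:5]=[N+:3]=[N-:8].CC/[CH:1]=[CH:6]/C>>CC[C@H:1]1[N:5](COC)[N:3]=[N:8][C@@H:6]1C`: N5-C1 and N8-C6 form, and the nitrogen with the methoxymethyl group ends up on the carbon with the ethyl group. Path 1 runs `COC[N:5]=[N+:3]=[N-:8].CC/[CH:1]=[CH:6]/C>>CC[C@H:1]1[N:8]=[N:3][N:5](COC)[C@@H:6]1C`: N5-C6 and N8-C1 form, and that nitrogen ends up on the carbon with the methyl group. Each product is a ring of five atoms, three nitrogens and two carbons: `CC[C@@H:1]1[C@@H:6](C)[N:8]=[N:3][N:5]1COC` from path 2 and `CC[C@H:1]1[N:8]=[N:3][N:5](COC)[C@@H:6]1C` from path 1. C1-C6 drops to a single bond in both paths, and N5-N3 drops to a single bond too.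

From the drawings alone, what should separate the two orientations? The forecaster reasoned that neither alkene carbon had a polarizing substituent to impose a bias. The forecaster argued that the methyl and ethyl groups would donate to almost the same extent. The frontier interactions should then be practically identical in the two orientations. The forecaster thought that some repulsion could remain on path 2, with the methoxymethyl group beside the ethyl group. The ethyl group should be able to swing its end methyl away, and the forecaster judged that the two barriers would be effectively equal.

The setting, unless another is named: electronic energy, ωB97M-V/def2-TZVP//B3LYP-D3(BJ)/def2-SVP, the gas phase, with a barrier measured from the separated molecules. The blind forecast that the two barriers would come out about the same holds: the barrier in electronic energy above the separated molecules at ωB97M-V/def2-TZVP//B3LYP-D3(BJ)/def2-SVP in the gas phase on path 2, 20.6 kcal/mol, and that on path 1, 20.6 kcal/mol, are about the same.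

Next come the transition states. In each path the reacting atoms form a ring of five atoms at the transition state. Take the two forming bonds on path 2, where N8 meets C6 and N5 meets C1. For that pair, N8-C6 at the transition state of path 2, 2.16 Å, is shorter than N5-C1, 2.20 Å. Path 1 pairs the two nitrogens with the opposite carbons, and there N5-C6 at the transition state of path 1, 2.21 Å, is longer than N8-C1, 2.15 Å.

How far the bonds have changed is a question of bond order, and bond orders are Wiberg bond orders in the IAO basis, at B3LYP-D3(BJ)/def2-SVP. The transition state is early in both paths. The two paths are about the same in the mean share of their change in bond order that the two forming bonds have made and the synchronicity, all at the transition state.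

Back at the barriers, the barrier in electronic energy above the separated molecules at ωB97M-V/def2-TZVP//B3LYP-D3(BJ)/def2-SVP in the gas phase of path 1 and that of path 2 lie 0.0 kcal/mol apart, which counts as about the same. Path 1 and path 2 lie too close to name a winner.

On the product side, the reaction energy in electronic energy between the separate, relaxed molecules of the two sides at ωB97M-V/def2-TZVP//B3LYP-D3(BJ)/def2-SVP in the gas phase on path 2, -34.5 kcal/mol, and that on path 1, -34.7 kcal/mol, are about the same. One more pair of barriers belongs here: the barrier in electronic energy above the separated molecules at B3LYP-D3(BJ)/def2-SVP in the gas phase on path 2, 13.5 kcal/mol, and that on path 1, 13.5 kcal/mol, are about the same.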